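Both reactions start from the same azide, `C=CN=[N+]=[N-]`, and both end in a five-membered ring. Drawn with labels, the ethoxycarbonyl member is `C=C[N:2]=[N+:8]=[N-:6].CCOC(=O)C[C:4]#[CH:9]>>C=C[n:2]1[n:8][n:6][cH:9][c:4]1CC(=O)OCC` and the trifluoromethyl member is `C=C[N:2]=[N+:8]=[N-:6].FC(F)(F)C[C:4]#[CH:9]>>C=C[n:2]1[n:8][n:6][cH:9][c:4]1CC(F)(F)F`. In both, the same two bonds form: N2-C4 and N6-C9. The one change sits on the alkyne, where a methylene carries the ethoxycarbonyl group in one member and the trifluoromethyl group in the other. That methylene is bonded to C4, an atom that gains a bond; the group sits beyond it, on no reacting atom but on a neighbour of one.

Two things have to be known. Does a change this remote reach the barrier at all? And if it does, which of the new bonds differs between the members? A common measure comes before any comparison: what follows is electronic energy at ωB97M-V/def2-TZVP on geometries from B3LYP-D3(BJ)/def2-SVP in the gas phase, with each barrier counted from the separated molecules, wherever nothing else is named. Now the barrier. In the calculation, from the trifluoromethyl member to the ethoxycarbonyl member the barrier in electronic energy above the separated molecules at ωB97M-V/def2-TZVP//B3LYP-D3(BJ)/def2-SVP in the gas phase goes down by 2.4 kcal/mol, from 20.2 kcal/mol to 17.8 kcal/mol.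

Next come the transition states. The methylene hangs on C4. How long, then, is N2-C4? N2-C4 at the transition state of the trifluoromethyl member, 2.22 Å, is shorter than that bond at the transition state of the ethoxycarbonyl member, 2.27 Å. And what of N6-C9, at the terminal carbon? N6-C9 at the transition state of the trifluoromethyl member, 2.12 Å, is longer than that bond at the transition state of the ethoxycarbonyl member, 2.06 Å. How do the two distances compare inside each structure? N2-C4 at the transition state of the trifluoromethyl member, 2.22 Å, is longer than N6-C9, 2.12 Å, and N6-C9 at the transition state of the ethoxycarbonyl member, 2.06 Å, is shorter than N2-C4, 2.27 Å.

A distance is one measure, and progress along a bond needs another: bond orders are Wiberg bond orders in the IAO basis, at B3LYP-D3(BJ)/def2-SVP. Which bond has come further in the trifluoromethyl member? At the transition state of the trifluoromethyl member, N6-C9 and N2-C4 are about equally far along. How do the members stand side by side on this measure? The two members are about the same in the share of its change in bond order that N2-C4 has made and the share of its change in bond order that N6-C9 has made, all at the transition state. Where do these structures lie on the path? In the optimised geometries, the transition state is early in both members.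

Where does the step end? The reaction energy in electronic energy between the separate, relaxed molecules of the two sides at ωB97M-V/def2-TZVP//B3LYP-D3(BJ)/def2-SVP in the gas phase for the trifluoromethyl member, -71.7 kcal/mol, is higher than that for the ethoxycarbonyl member, -73.6 kcal/mol. One more thing has to be known: what are the barriers at the level where the geometries were optimised? The barrier in electronic energy above the separated molecules at B3LYP-D3(BJ)/def2-SVP in the gas phase for the trifluoromethyl member, 13.9 kcal/mol, is higher than that for the ethoxycarbonyl member, 10.6 kcal/mol.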